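Take the drawing as it stands: `CC/[CH:5]=[N+:9](/C)[O-:7].CCO[C:1]#[CH:4]>>CCO[C:1]1=[CH:4][C@H:5](CC)[N:9](C)[O:7]1`. In the left-hand molecule, C5 carries an ethyl group and one hydrogen and is double-bonded to N9. N9 carries a methyl group and a formal positive charge, and it is also bonded to O7, which has the formal negative charge. In the right-hand molecule, C1 and C4 are joined by a triple bond. C1 carries the ethoxy group through its oxygen, and C4 is the open end of the alkyne, with one hydrogen on it. The ethoxy group therefore stands directly on one of the two alkyne carbons, and the ethyl group stands directly on the carbon of the carbon-nitrogen double bond.

Now the right-hand side of the arrow. C4 ends up bonded to C5, and C1 ends up bonded to O7, which makes the two new bonds, C5-C4 and O7-C1. C5-N9 drops to a single bond. C4-C1 is drawn double in the product, with the ethoxy group still on C1. The ethyl group stays on C5, now a stereocentre, and the methyl group stays on N9. The atoms C1, C4, C5, N9 and O7 make up a five-membered ring as drawn.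

The step drawn here, read from left to right, is a 1,3-dipolar cycloaddition of a nitrone to an alkyne.

At the saddle point on the way there, the reacting atoms form a ring of five atoms. That saddle point and the minima on both sides were optimised at B3LYP-D3(BJ)/def2-SVP, and the other levels named below are single points on those geometries.

Two things are open for anyone planning around this step. How high is the barrier? And how far apart are the numbers from one level to the next?

The setting, unless another is named: electronic energy, B3LYP-D3(BJ)/def2-SVP, the gas phase, with a barrier measured from the separated molecules.

Start with the shifts, taking the three other levels one functional after another. Set against B3LYP-D3(BJ)/def2-SVP, B3LYP/def2-SVP//B3LYP-D3(BJ)/def2-SVP raises the barrier, counted from the separated molecules, by 7.4 kcal/mol; both barriers are in electronic energy in the gas phase. Next in line, set against B3LYP-D3(BJ)/def2-SVP, PBE0-D3(BJ)/def2-SVP//B3LYP-D3(BJ)/def2-SVP moves the barrier, counted from the separated molecules, by 0.8 kcal/mol: the two values count as about the same; both barriers are in electronic energy in the gas phase. The third functional brings the last shift: set against B3LYP-D3(BJ)/def2-SVP, ωB97X-D/def2-SVP//B3LYP-D3(BJ)/def2-SVP raises the barrier, counted from the separated molecules, by 3.0 kcal/mol; both barriers are in electronic energy in the gas phase.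

With the shifts told, the barriers themselves come in the same order, behind the value at the geometry's own level. On the geometries optimised at B3LYP-D3(BJ)/def2-SVP, the saddle point's and those of the minima on both sides, the barrier in electronic energy above the separated molecules in the gas phase comes to 6.3 kcal/mol at B3LYP-D3(BJ)/def2-SVP, 13.7 kcal/mol at B3LYP/def2-SVP, 5.5 kcal/mol at PBE0-D3(BJ)/def2-SVP and 9.3 kcal/mol at ωB97X-D/def2-SVP.

Now the other end of the step: the product against the two starting molecules. In the calculation, the geometry's own level gives a reaction energy that comes to -58.7 kcal/mol between the separate, relaxed molecules of the two sides, in electronic energy at B3LYP-D3(BJ)/def2-SVP in the gas phase. The next level in the same order gives a reaction energy that comes to -52.4 kcal/mol between the separate, relaxed molecules of the two sides, in electronic energy at B3LYP/def2-SVP//B3LYP-D3(BJ)/def2-SVP in the gas phase. The second functional brings a reaction energy that comes to -66.2 kcal/mol between the separate, relaxed molecules of the two sides, in electronic energy at PBE0-D3(BJ)/def2-SVP//B3LYP-D3(BJ)/def2-SVP in the gas phase, and the third comes out with a reaction energy that comes to -64.6 kcal/mol between the separate, relaxed molecules of the two sides, in electronic energy at ωB97X-D/def2-SVP//B3LYP-D3(BJ)/def2-SVP in the gas phase. Outside that comparison, ωB97M-V/def2-TZVP, which benchmarks usually find more accurate, gives this step a barrier of 11.9 kcal/mol and a reaction energy of -60.8 kcal/mol on the same geometries.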